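`CC[C:3]1=[CH:9][O:1][C:4]1(C)C>>CC[C:3]([CH:9]=[O:1])=[C:4](C)C` and `CCC(=O)[C:3]1=[CH:9][O:1][C:4]1(C)C>>CCC(=O)[C:3]([CH:9]=[O:1])=[C:4](C)C`.

Taken from left to right as drawn, the one reaction is a four-electron ring opening of a 2H-oxete and so is the other.

The ethyl member and the propanoyl member share a four-membered ring on the left-hand side, with one oxygen atom and three carbon atoms. In each of them the ring runs from O1 to C9, on to C3, on to C4 and back to O1; C9 carries one hydrogen, C4 carries two methyl groups, and a double bond joins C3 and C9. The right-hand side of each reaction is an open chain with no ring: C9 and O1 now form an aldehyde group on C3, and C3 is doubly bonded to C4. The same bond changes apply to both members. The bond O1-C4 is lost. O1-C9 rises to a double bond, C3-C4 rises to a double bond, and C9-C3 drops to a single bond. The one group that is changed stands on C3: the ethyl member has an ethyl group there, attached through its methylene carbon, and the propanoyl member has a propanoyl group, attached through its carbonyl carbon. On both sides of each reaction, this group is bonded directly to C3, an atom whose bonds change, and it is one bond away from C9 and C4.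

Both reaction energies are defined alike: the difference between the reactant and the product, each at its lowest located minimum, with the left-hand side subtracted; the structures of reactants and products were optimised once, in the gas phase, and both media use them; neither the kind of energy nor the level changes: each number is an electronic reaction energy at B3LYP-D3(BJ)/def2-SVP; a difference of 1.0 kcal/mol or less is too close to call; above that, the lower reaction energy is the more negative or less positive one.

For the reaction energy in the gas phase the calculation returns -23.0 kcal/mol for the ethyl member and -16.0 kcal/mol for the propanoyl member, so that the ethyl member lies 7.0 kcal/mol lower.

Taken in a conductor-like polarizable continuum model of acetonitrile, the reaction energy is -23.7 kcal/mol in the ethyl member's case and -17.0 kcal/mol in the propanoyl member's; the difference comes to 6.7 kcal/mol, and the lower value belongs to the ethyl member.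

The difference, the propanoyl member's reaction energy less the ethyl member's, is what a formal exchange would cost or give: the propanoyl member's reaction forwards together with the ethyl member's backwards.

Putting the conductor-like model of acetonitrile in place of the gas phase shifts the ethyl member's reaction energy by -0.7 kcal/mol and the propanoyl member's by -1.0 kcal/mol; with its sign, the difference is +7.0 kcal/mol before and +6.7 kcal/mol after the change, 0.3 kcal/mol apart.

The count for this class covers 368 pairs built from 264 reactions: the median sizes are 1.0 kcal/mol for the shift of a reaction energy and 0.6 kcal/mol for the change of a difference; in eight pairs out of ten the change stays at 1.1 kcal/mol or less; ranking is possible in the gas phase for 303 pairs: in the conductor-like model of acetonitrile the ranking comes out the same in 289, opposite in none, too close to call in 14; that count includes this pair.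

In the case of one more pair from this class, take the difference in the conductor-like model of acetonitrile to be its value in the gas phase: within 1.1 kcal/mol of that value eight times out of ten; in 289 of the 303 ranked pairs the lower member stays the same; for a single reaction energy the median shift is 1.0 kcal/mol, above the difference's 0.6 kcal/mol yet under two times that; the accuracy of the continuum model is not what these counts test.

This pair's own difference changes by 0.3 kcal/mol between the two settings, within the rule's 1.1 kcal/mol; the ethyl member stays the lower member, in the gas phase and in the conductor-like model of acetonitrile.

How often such an estimate holds was counted on some computed cases of the class; for further cases it may hold less often.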